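Question: how far along its path does the saddle point of this step lie, and where does that place it among the steps of its class?

The answer begins at the reactant end of the path, before any bond has started to change. One molecule stands there, `CC(=O)c1ccc(-[n:5]2[n:6][c:2](C)[o:7][c:3]2=O)cc1`. The reaction as drawn is `CC(=O)c1ccc(-[n:5]2[n:6][c:2](C)[o:7][c:3]2=O)cc1>>CC(=O)c1ccc([N-:5][N+:6]#[C:2]C)cc1.O=[C:3]=[O:7]`. As drawn, from left to right, this step is a loss of carbon dioxide from a 1,3,4-oxadiazol-2(3H)-one to a nitrile imine.

The reactant is read next. Its heterocycle is a five-membered ring. Going round it, N5 is bonded to N6, N6 to C2, C2 to O7, O7 to C3, and C3 to N5. Every atom of this ring takes part in a bond that changes. C2 carries a methyl group. C3 carries a carbonyl oxygen outside the ring. N5 carries a benzene ring, and that benzene ring has an acetyl group at the position para to N5. N6 and O7 carry nothing beyond their two ring neighbours.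

The products are two molecules, the nitrile imine `C[C:2]#[N+:6][N-:5]c1ccc(C(C)=O)cc1` and carbon dioxide, `O=[C:3]=[O:7]`. To reach them, two bonds of the ring break: C2-O7 and N5-C3. Each of the two cuts the ring, and the two cuts lie on opposite sides of it, with C3 and O7 on one side and C2, N6 and N5 on the other. C3-O7 rises to a double bond, and C3 now stands between O7 and the former carbonyl oxygen in carbon dioxide. C2-N6 rises to a triple bond in the nitrile imine. In that chain the methyl group sits on C2, and C2 is joined to N6, and N6 to N5. N5 bears a formal negative charge there and N6 a formal positive charge, while the reactant as drawn has no formal charges.

Counting neighbours gives the same account atom by atom. C2 starts with three neighbours, N6, O7 and the methyl carbon, and ends with two, N6 and the methyl carbon. C3 starts with three, N5, O7 and the carbonyl oxygen, and ends with its two oxygens. N5 starts with three, C3, N6 and a carbon of the benzene ring, and ends with two. The methyl group remains on C2, and the acetyl group remains on the benzene ring.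

A bond's progress is the share made of its change in Wiberg bond order from end to end of the path; the energies, electronic, in the gas phase, at B3LYP-D3(BJ)/def2-SVP, count from the minimum at the reactant end of the path. 53.3 kcal/mol is the barrier, +36.9 kcal/mol the reaction energy. The saddle point has C2-O7 at 2.27 Å (bond order 0.16) and N5-C3 at 1.78 Å (bond order 0.52). There the two breaking bonds have come 70% of their way on the mean; in its class, 44 steps computed alike, the median is 70% and eight of ten lie between 68% and 70%: this step lies at the upper edge of that span, within a point of its end. Up to a reaction energy of +37.1 kcal/mol, their median, these steps make up the less uphill half, with saddle points at a median of 70%; the other half at 70%: within a point of each other: in this class the two halves do not part; this step is of the less uphill half. Three classes computed alike, in the order of their median reaction energies, each with that median and with the median of how far the bonds have come at its saddle points: 74 steps of the kind an oxidation of a sulfide or thiophene at sulfur by a peracid: -41.7 kcal/mol, 26%; 91 steps of the kind a [4+2] cycloaddition of an alpha-oxoketene with a carbonyl compound to a 1,3-dioxin-4-one: -23.1 kcal/mol, 24%; this step's own class, 44 steps: +37.1 kcal/mol, 70%. In 98 of every 100 steps of this step's class the bond that stands in C2-O7's place is further along at the saddle point than the one in N5-C3's, in 0 the other way round; in 2 the two are level or no call can be made; in this step C2-O7 is the further along. Eight of ten or more of the steps of this step's class keep within 2 points of its median; allow for as much on a next step of the class. At the more reliable ωB97M-V/def2-TZVP the median reaction energy for the oxidation of a sulfide or thiophene at sulfur by a peracid would be about -52 kcal/mol in place of -41.7 kcal/mol.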